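Let us start with what the drawing tells us. In `CC(=O)[N-:2][N+:8](C)=[CH2:6]` the negatively charged N2 carries an acetyl group, the positively charged N8 carries a methyl group, and C6 is a bare methylene end joined to N8 by a double bond. In `CC(=O)[C:9]#[CH:1]` the triple bond runs between C1, which bears only a hydrogen, and C9, which bears an acetyl group. We have three atoms in a row on one partner and two on the other.

Now we connect them. C6-C1 forms and N2-C9 forms, so a ring closes, and the product `CC(=O)[N:2]1[N:8](C)[CH2:6][CH:1]=[C:9]1C(C)=O` has a five-membered ring as drawn. Along the way C6-N8 drops to a single bond, C1-C9 drops to a double bond, and the formal charges on N2 and N8 are gone in the product. The acetyl-bearing nitrogen ends up next to the acetyl-bearing carbon.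

What remains open is the height of the saddle point, and here we have to be careful about what we are asking. The saddle point and the minima on both sides were optimised at B3LYP-D3(BJ)/def2-SVP; every other level is a single point on those structures. How far does the barrier differ when we change only the level? Which way does each change go?

Before any energy, our convention: barriers are counted from the separated molecules; unless something else is named they are given in electronic energy, in the gas phase, at B3LYP-D3(BJ)/def2-SVP.

We take the shifts one level at a time, keeping the basis sets in order. To begin, going from B3LYP-D3(BJ)/def2-SVP to B3LYP-D3(BJ)/6-31G(d)//B3LYP-D3(BJ)/def2-SVP, in electronic energy in the gas phase, moves the barrier, counted from the separated molecules, by 0.7 kcal/mol, which counts as about the same. Next in line, going from B3LYP-D3(BJ)/def2-SVP to B3LYP-D3(BJ)/def2-TZVP//B3LYP-D3(BJ)/def2-SVP, in electronic energy in the gas phase, raises the barrier, counted from the separated molecules, by 3.8 kcal/mol. Then we leave that family of levels, and going from B3LYP-D3(BJ)/def2-SVP to ωB97M-V/def2-TZVP//B3LYP-D3(BJ)/def2-SVP, in electronic energy in the gas phase, raises the barrier, counted from the separated molecules, by 7.0 kcal/mol. For the remaining level, going from B3LYP-D3(BJ)/def2-SVP to ωB97X-D/def2-TZVP//B3LYP-D3(BJ)/def2-SVP, in electronic energy in the gas phase, raises the barrier, counted from the separated molecules, by 7.1 kcal/mol.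

How much energy does the ring closure release? At the geometry's own level we write down a -67.4 kcal/mol reaction energy in electronic energy between the separate, relaxed molecules of the two sides at B3LYP-D3(BJ)/def2-SVP in the gas phase. For the triple-zeta single point the calculation gives a -58.3 kcal/mol reaction energy in electronic energy between the separate, relaxed molecules of the two sides at B3LYP-D3(BJ)/def2-TZVP//B3LYP-D3(BJ)/def2-SVP in the gas phase. Beside these we put a -66.2 kcal/mol reaction energy in electronic energy between the separate, relaxed molecules of the two sides at ωB97M-V/def2-TZVP//B3LYP-D3(BJ)/def2-SVP in the gas phase.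

And now the barriers themselves, in the same order across the board: the barrier in electronic energy above the separated molecules in the gas phase, always with the saddle point and the minima on both sides as optimised at B3LYP-D3(BJ)/def2-SVP, comes to 1.7 kcal/mol at B3LYP-D3(BJ)/def2-SVP, 1.0 kcal/mol at B3LYP-D3(BJ)/6-31G(d), 5.5 kcal/mol at B3LYP-D3(BJ)/def2-TZVP, 8.7 kcal/mol at ωB97M-V/def2-TZVP and 8.7 kcal/mol at ωB97X-D/def2-TZVP.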